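`O=[C:4]([N:7]=[N+:8]=[N-:9])[C:1]1(c2cc(F)cc(F)c2)CC1>>[N:9]#[N:8].O=[C:4]=[N:7][C:1]1(c2cc(F)cc(F)c2)CC1`

`O=C[C:1]1([C:4](=O)[N:7]=[N+:8]=[N-:9])CC1>>[N:9]#[N:8].O=C[C:1]1([N:7]=[C:4]=O)CC1`

One class holds both reactions shown: taken from left to right as drawn, either one is a Curtius rearrangement.

The 3,5-difluorophenyl member carries a 3,5-difluorophenyl ring on C1 where the formyl member carries a formyl group; that is the one group that is changed between the two reactions. On the left-hand side of each reaction stands one molecule, a cyclopropane with an acyl azide on one of its ring carbons. That ring carbon is C1, the carbonyl carbon of the acyl azide is C4, and the three azide nitrogens are N7, N8 and N9, with N7 on C4. On the right-hand side stand two molecules: an isocyanate that still holds the cyclopropane ring, and molecular nitrogen, made up of N8 and N9. In both members the right-hand side has one new bond, C1-N7, so N7 stands on the ring carbon. Two bonds are gone: C1-C4 breaks, which leaves C4 bonded to N7 and its oxygen alone, and N7-N8 breaks, which leaves N8 and N9 as a separate molecule. Between atoms that stay bonded, C4-N7 rises to a double bond and N8-N9 rises to a triple bond. The changed group stands directly on C1, itself an atom whose bonds change, on both sides of both reactions: on the left-hand side C1 bears it alongside C4, on the right-hand side alongside N7.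

Reaction energies are ranked with their signs, the more negative being the lower, and not ranked at 1.0 kcal/mol or less apart; for both members the reaction energy is taken between the separate, relaxed molecules of the two sides, right-hand side less left-hand side; the four reaction energies are electronic energies, computed at B3LYP-D3(BJ)/def2-SVP; reactants and products keep their gas-phase structures, and the solvent model is applied to these in a single-point calculation. The reaction energies in the gas phase are -40.6 kcal/mol (the 3,5-difluorophenyl member) and -43.1 kcal/mol (the formyl member): a difference of 2.5 kcal/mol, and the formyl member lies lower. The 3,5-difluorophenyl member has a reaction energy of -40.0 kcal/mol in a conductor-like polarizable continuum model of toluene, the formyl member one of -43.4 kcal/mol; the formyl member's reaction energy is the lower of the two, by 3.4 kcal/mol. The difference, the formyl member's reaction energy less the 3,5-difluorophenyl member's, is itself a reaction energy: that of a formal exchange, the formyl member's reaction run forwards and the 3,5-difluorophenyl member's run backwards. From the gas phase to the conductor-like model of toluene, +0.6 kcal/mol is the shift of the 3,5-difluorophenyl member's reaction energy and -0.3 kcal/mol that of the formyl member's; the difference was -2.5 kcal/mol and becomes -3.4 kcal/mol: a change of 0.9 kcal/mol. From 203 reactions of this class 297 pairs were formed and counted: a pair's difference changes by a median of 0.2 kcal/mol, against 0.3 kcal/mol for a reaction energy alone, both as sizes; in eight pairs out of ten the change is 0.5 kcal/mol or less; for the 148 pairs that can be ranked in the gas phase, the ranking in the conductor-like model of toluene is the same in 139, reversed in none and too close to call in 9; this pair was itself counted. In the case of one more pair from this class, no correction is applied: the difference in the gas phase is taken over in the conductor-like model of toluene, and eight times out of ten that misses by 0.5 kcal/mol or less; in 139 of the 148 ranked pairs the lower member stays the same; single reaction energies are shifted more, but less than twice as much: 0.3 kcal/mol against 0.2 kcal/mol in the median; agreement between the two settings is counted; the accuracy of the continuum model is a separate matter. Held against that rule, this pair's difference changes by 0.9 kcal/mol, outside the rule's 0.5 kcal/mol; the ranking is the same both times: the formyl member lies lower in the gas phase and in the conductor-like model of toluene.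

How often such an estimate holds was counted on some computed cases of the class; for further cases it may hold less often.

The gas-phase reaction energies are better taken from ωB97M-V/def2-TZVP, which on the same geometries gives -49.8 kcal/mol for the 3,5-difluorophenyl member and -52.1 kcal/mol for the formyl member.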